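Which bonds change in the step `FC(F)(F)[C:1]([CH:2]=[CH2:4])=[O:8].C1CO[CH:5]=[CH:3]C1>>FC(F)(F)[C:1]1=[CH:2][CH2:4][C@H:3]2CCCO[C@H:5]2[O:8]1`, and what barrier does it have?

In `FC(F)(F)[C:1]([CH:2]=[CH2:4])=[O:8]` the trifluoromethyl group sits on C1, the carbonyl carbon, which also carries O8 by a double bond and is joined to the vinyl group through C2. C2 bears one hydrogen, and C4 is the methylene end of that vinyl group. In `C1CO[CH:5]=[CH:3]C1` the alkene carbons C5 and C3 lie in a six-membered ring. C5 bears one hydrogen and the ring oxygen; C3 bears one hydrogen and a ring methylene group.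

As drawn, from left to right, this step is a hetero-Diels-Alder reaction of a heterodiene with an alkene.

The heterodiene is the chain O8, C1, C2, C4 of `[CH2:4]=[CH:2][C:1](=[O:8])C(F)(F)F`, with O8 and C4 as its two ends, and the alkene is C3-C5 of `[CH:3]1=[CH:5]OCCC1`. Two bonds form: C4-C3 joins the methylene end of the chain to C3, and O8-C5 joins the carbonyl oxygen to C5, the carbon that bears the ring oxygen. Within the chain, C1-O8 drops to a single bond, C4-C2 drops to a single bond, and C2-C1 rises to a double bond. In the ring of `[CH:3]1=[CH:5]OCCC1`, C3-C5 drops to a single bond. The transition state is endo, and at this saddle point the reacting atoms form a ring of six atoms.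

The product `FC(F)(F)[C:1]1=[CH:2][CH2:4][C@H:3]2CCCO[C@H:5]2[O:8]1` holds a new six-membered ring of O8, C1, C2, C4, C3 and C5, fused to the old ring along C3-C5. C5 now bears two oxygens, O8 and the oxygen of the old ring, and one hydrogen; C3 bears the new bond to C4 and one hydrogen; C1 keeps the trifluoromethyl group and carries its double bond to C2.

Barriers from the separated molecules, in electronic energy, in the gas phase, on geometries optimised at B3LYP-D3(BJ)/def2-SVP. This step's barrier is 9.6 kcal/mol at B3LYP-D3(BJ)/def2-SVP and 13.8 kcal/mol at B3LYP-D3(BJ)/def2-TZVP: it moves by +4.2 kcal/mol. Over 153 steps of the class, computed alike, that change has a median of +3.8 kcal/mol; its middle eight tenths run from +3.0 kcal/mol to +4.5 kcal/mol: this step lies inside that span. In eight of ten or more of these steps the class's median, added to the barrier at B3LYP-D3(BJ)/def2-SVP, gave the barrier at B3LYP-D3(BJ)/def2-TZVP to within 0.8 kcal/mol: on a next step of the class computed alike allow for that much. Tried on this step: 13.4 kcal/mol expected, 13.8 kcal/mol found at B3LYP-D3(BJ)/def2-TZVP: off by 0.4 kcal/mol, inside the allowance.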